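I start with the drawing: `COC[C@H]1[C@H](C(=O)OC)[C@H:3]2[CH:6]=[CH:9][C@@H:7]1[C:5](=O)[O:1]2>>O=[C:5]=[O:1].COC[C@H]1[C@H](C(=O)OC)[CH:3]=[CH:6][CH:9]=[CH:7]1`. The ester group sits on the ring carbon next to C3. The methoxymethyl group sits on the ring carbon next to C7. Neither group stands on a reacting atom. C3 carries the lactone oxygen O1. C7 carries the lactone carbonyl carbon C5. C6 and C9 close the other bridge with a drawn double bond.

As drawn, from left to right, this step is a retro-Diels-Alder loss of carbon dioxide from the bicyclic adduct of a 2-pyrone and an alkene.

I commit to the bookkeeping. C7-C5 breaks. C3-O1 breaks. C9-C6 drops to a single bond. C7-C9 rises to a double bond. C6-C3 rises to a double bond. O1-C5 rises to a double bond. Carbon dioxide leaves. A six-membered ring remains, with two conjugated double bonds.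

What should this cost? So far I have only a forecaster's reasoning. The forecaster reasoned that the barrier would sit in the range of bridged lactones that fragment on heating. What should it pay back? The forecaster reasoned that the strong bonding of carbon dioxide would pull the step downhill. It also expected the opening of the bicycle and the new conjugation to help.

Now I need a convention. Unless something else is named, an energy here is an electronic energy at ωB97M-V/def2-TZVP on geometries from B3LYP-D3(BJ)/def2-SVP in the gas phase, and a barrier is counted from the reactant at its lowest located minimum. The calculation finds a barrier in electronic energy above the reactant at its lowest located minimum at ωB97M-V/def2-TZVP//B3LYP-D3(BJ)/def2-SVP in the gas phase that comes to 37.6 kcal/mol. On the height, the blind forecast of 30.0 kcal/mol for the barrier in electronic energy above the reactant at its lowest located minimum at ωB97M-V/def2-TZVP//B3LYP-D3(BJ)/def2-SVP in the gas phase lies 7.6 kcal/mol under the calculated value.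

Where do I count from? My zero so far is the reactant at its lowest located minimum. The path has a reactant end of its own, and that gives a second zero. From that minimum I read a barrier in electronic energy above the minimum at the reactant end of the path at ωB97M-V/def2-TZVP//B3LYP-D3(BJ)/def2-SVP in the gas phase that comes to 37.3 kcal/mol.

Next I keep the geometries and swap the level. Keeping the structures of the saddle point and of the minima on both sides as B3LYP-D3(BJ)/def2-SVP gave them, the barrier in electronic energy above the reactant at its lowest located minimum in the gas phase is 30.8 kcal/mol at B3LYP-D3(BJ)/def2-SVP, 40.5 kcal/mol at M06-2X/6-31G(d), 36.3 kcal/mol at ωB97X-D/def2-TZVP and 37.6 kcal/mol at ωB97M-V/def2-TZVP. I set each one against the level that made the structures. Set against B3LYP-D3(BJ)/def2-SVP, M06-2X/6-31G(d)//B3LYP-D3(BJ)/def2-SVP raises the barrier, counted from the reactant at its lowest located minimum, by 9.7 kcal/mol, both in electronic energy in the gas phase. Set against B3LYP-D3(BJ)/def2-SVP, ωB97X-D/def2-TZVP//B3LYP-D3(BJ)/def2-SVP raises the barrier, counted from the reactant at its lowest located minimum, by 5.5 kcal/mol, both in electronic energy in the gas phase.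

Last question: where does the step lead? The path closes with a reaction energy in electronic energy between the minima at the two ends of the path at ωB97M-V/def2-TZVP//B3LYP-D3(BJ)/def2-SVP in the gas phase that comes to -5.1 kcal/mol. The geometry's own level has a reaction energy in electronic energy between the minima at the two ends of the path at B3LYP-D3(BJ)/def2-SVP in the gas phase that comes to -8.0 kcal/mol. The separate molecules show a reaction energy in electronic energy between the separate, relaxed molecules of the two sides at ωB97M-V/def2-TZVP//B3LYP-D3(BJ)/def2-SVP in the gas phase that comes to -1.2 kcal/mol. The blind forecast of -8.0 kcal/mol for the reaction energy in electronic energy between the separate, relaxed molecules of the two sides at ωB97M-V/def2-TZVP//B3LYP-D3(BJ)/def2-SVP in the gas phase lies 6.8 kcal/mol under the calculated value.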